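Notes on one step, drawn with labels: `[NH2+]=[C-:5]/[CH:2]=[C:3](/O)[NH:6][CH3:4]>>[H]/[N:6]=[C:3](O)/[CH:2]=[C:5](/N)[CH3:4]`.

The forecaster pictured a methyl shift inside one molecule, from nitrogen over to carbon. Reading the drawing for myself: C4 is the methyl carbon, bonded to N6 in the reactant and to C5 in the product. So C4-N6 breaks and C4-C5 forms, in the same step. The chain between the two partners of C4 runs N6, C3, C2, C5. C5 carries a formal negative charge and the nitrogen attached to it a formal positive charge, while the product as drawn has no formal charges at all. The drawn bonds of the chain change as well: C3-N6 rises to a double bond, C3-C2 drops to a single bond, and C5-C2 rises to a double bond, while the bond from C5 to its attached nitrogen drops to a single bond.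

The forecaster reasoned that C5 would be a strongly nucleophilic ylide carbon, with only the adjacent protonated nitrogen to steady its negative charge. It reasoned that N6 would be a poor leaving group because it would become an imine nitrogen only as C4 departed. The forecaster pictured the methyl moving in a five-membered cyclic arrangement. It expected that arrangement to force a front-side approach at carbon and to spoil a clean linear substitution. It argued that the two partial bonds at C4 could not both line up with the same lobe of one orbital. Against that, the forecaster judged the reactant to be a high-energy zwitterion. It judged the product to be a neutral conjugated molecule. It expected that driving force to lower the barrier. The forecaster concluded that the barrier would come from balancing the cost of the cyclic transfer against the charge neutralisation. For the transition state it expected the methyl to sit roughly midway between N6 and C5. It expected the bond to nitrogen to be stretched and the forming bond to C5 to be somewhat longer, since the transfer would release energy and the carbon should still be approaching. The forecaster concluded that the transition state would be central.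

Now the calculation, and a convention for these notes: barriers are counted from the minimum at the reactant end of the path; unless something else is named they are given in electronic energy, in the gas phase, at ωB97M-V/def2-TZVP//B3LYP-D3(BJ)/def2-SVP. How high is the step? For this methyl transfer the calculation gives a barrier in electronic energy above the minimum at the reactant end of the path at ωB97M-V/def2-TZVP//B3LYP-D3(BJ)/def2-SVP in the gas phase that comes to 58.4 kcal/mol. The blind forecast of 32.0 kcal/mol for the barrier in electronic energy above the minimum at the reactant end of the path at ωB97M-V/def2-TZVP//B3LYP-D3(BJ)/def2-SVP in the gas phase lies 26.4 kcal/mol under the calculated value. The whole step carries a -44.3 kcal/mol reaction energy in electronic energy between the minima at the two ends of the path at ωB97M-V/def2-TZVP//B3LYP-D3(BJ)/def2-SVP in the gas phase, and the path has a single stage.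

Next, the geometry. The reacting atoms C4, N6, C3, C2 and C5 form a ring of five atoms at the transition state. The new bond ends up as C4-C5 measuring 1.50 Å at the product end of the path. The optimised structure has C4-C5 measuring 2.24 Å at the transition state. The forecast of 2.18 Å for C4-C5 is 0.06 Å shorter than the calculated value and counts as a hit. On the other side of the methyl, the breaking bond starts out with C4-N6 measuring 1.45 Å at the reactant end of the path. The saddle structure then has C4-N6 measuring 1.95 Å at the transition state. The forecast of 2.02 Å for C4-N6 is 0.07 Å longer than the calculated value and counts as a hit.

What about the electrons? Charges are IAO charges and bond orders are Wiberg bond orders in the IAO basis, at B3LYP-D3(BJ)/def2-SVP. Along the chain the transition state carries a C5-C2 bond order of 1.49 at the transition state, a C3-N6 bond order of 1.48 and a C3-C2 bond order of 1.23. For the charges, each atom gets its pair of values. The calculation has C5 with a charge of -0.23 e at the reactant end of the path and C5 with a charge of -0.04 e at the transition state. The nitrogen pair is N6 with a charge of -0.32 e at the reactant end of the path and N6 with a charge of -0.43 e at the transition state. The methyl carbon has C4 with a charge of -0.27 e at the reactant end of the path and C4 with a charge of -0.27 e at the transition state.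

That leaves the look of the transition state. The two bonds at the methyl show a C4-C5 bond order of 0.45 and a C4-N6 bond order of 0.50. C4-C5 has made 43% of its change in bond order, and C4-N6 has made 51% of its change in bond order. The two forming and breaking bonds have made 47% of their change in bond order on average, with a synchronicity of 0.92 at the transition state. The blind forecast that the transition state would be central holds: the transition state is central.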